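`C[CH3:3].N[NH:9][CH:8]=O`

Which of C3-C8, H3-N9, C3-H3 and N9-C8 have to be made, and which have to be broken? You can read that off the step as drawn: `C[CH3:3].N[NH:9][CH:8]=O>>C[CH2:3][CH:8]=O.N[NH2:9]`. A class here gathers steps in which the same bonds change; in this step a carbon-carbon bond forms, a hydrogen-nitrogen bond forms, a carbon-hydrogen bond breaks and a carbon-nitrogen bond breaks; its fellow members are steps that start from two molecules, from a public data set, recomputed here. The class takes in which changing bonds share an atom and leaves out all else in a structure; in size the members go up to 10 non-hydrogen atoms.

What are the two molecules? One is ethane: C3 is a methyl carbon, bonded to the other methyl carbon and bearing three hydrogens, one of them H3. The other is formyl hydrazine, a chain of two nitrogens with a formyl group at one end. N9 is the nitrogen that carries this formyl group; it bears one hydrogen and is bonded to a terminal amino group. C8 is the formyl carbon, with one hydrogen, a double bond to oxygen and a single bond to N9.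

Which bonds are lost? C3-H3 breaks on the ethane side, and N9-C8 breaks on the other. The reacting atoms C3, H3, N9 and C8 make up a ring of four atoms at the saddle point. What is new in the products? C3-C8 is a new bond, and it gives propanal, where C3 bears two hydrogens and C8 now bears the ethyl group. H3-N9 is the other new bond, and it gives hydrazine, where N9 now bears two hydrogens.

Both barriers are electronic energies in the gas phase, counted from the separated molecules, on geometries from B3LYP-D3(BJ)/def2-SVP. From M06-2X/def2-TZVP to ωB97M-V/def2-TZVP this step's barrier goes from 78.6 kcal/mol to 79.2 kcal/mol: by +0.6 kcal/mol. That move has a median of 0.0 kcal/mol in its class (130 steps computed alike) and runs from -0.9 kcal/mol to +0.5 kcal/mol in eight of ten: this step lies over the upper end of that span. A small median move, 0.0 kcal/mol: the allowance is what to mind; take the barrier at M06-2X/def2-TZVP of a next step computed alike and add the median of its class; the barrier at ωB97M-V/def2-TZVP should lie within 0.9 kcal/mol of that: it held in eight of ten or more of these steps. With nothing added this step's barriers at M06-2X/def2-TZVP and at ωB97M-V/def2-TZVP lie 0.6 kcal/mol apart; adding the median gives 78.6 kcal/mol and leaves 0.6 kcal/mol: within the allowance; that allowance is the span's longer side from the median: a step can lie beyond the end nearer the median and within the allowance. This step belongs to the 130 steps counted.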